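Bonds to make and break, by label, in `Fc1c(F)c(F)c([C:9]2=[CH:1][CH:7]=[CH:3][C@@H:5]2[SiH3:2])c(F)c1F>>Fc1c(F)c(F)c([C@@:9]2([SiH3:2])[CH:1]=[CH:7][CH:3]=[CH:5]2)c(F)c1F`: Si2-C9 has to be made and Si2-C5 has to be broken. The step drawn here, read from left to right, is a [1,5]-sigmatropic shift of a silyl group around a cyclopentadiene ring.

The starting material is a cyclopentadiene, a five-membered carbon ring that runs C9, C1, C7, C3, C5 and back to C9. Its two ring double bonds lie between C9 and C1 and between C7 and C3, joined by the single bond C1-C7. The one saturated ring carbon is C5. It carries a hydrogen, the silyl group through Si2, and its ring neighbours C9 and C3: four different groups, so C5 is a stereocentre as drawn. The silyl group is bare, a silicon with three hydrogens on it. C9, next to C5 in the ring, carries the pentafluorophenyl ring, a benzene ring with five fluorines, attached by a single bond that stays in place through the step. C1, C7 and C3 each carry one hydrogen.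

Silicon changes carbons here, from C5 to its neighbour C9, and the hydrogen on C5 stays put. The ring double bonds change places in the same step: C5-C3 rises to a double bond and C1-C7 rises to a double bond, while C9-C1 drops to a single bond and C7-C3 drops to a single bond. The product has C9 as its saturated ring carbon, bearing both the silyl group and the pentafluorophenyl ring. Its two ring arms are alike, so C9 is no stereocentre.

The geometries come from B3LYP-D3(BJ)/def2-SVP; the barriers, electronic energies in the gas phase, count from the reactant at its lowest located minimum. Between B3LYP-D3(BJ)/def2-SVP and B3LYP-D3(BJ)/def2-TZVP this step's barrier moves by +0.4 kcal/mol: from 17.7 kcal/mol to 18.1 kcal/mol. In its class, 212 steps computed alike, the same change comes to -0.1 kcal/mol in the median and to between -0.5 kcal/mol and +0.3 kcal/mol in eight of ten: this step lies over the upper end of that span. The class's median move, -0.1 kcal/mol, is small: what counts on a next step of this class computed alike is the allowance: the barrier at B3LYP-D3(BJ)/def2-SVP with the median added came within 0.4 kcal/mol of the barrier at B3LYP-D3(BJ)/def2-TZVP in eight of ten or more of these steps. Tried on this step: 17.6 kcal/mol expected, 18.1 kcal/mol found at B3LYP-D3(BJ)/def2-TZVP: off by 0.5 kcal/mol, outside the allowance.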